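`N#C[C:8]#[N+:3][O-:5].CC[C:1]#[C:7]C(=O)OC`

Note to self: nitrile oxide plus alkyne, keep the ends straight. On one molecule a cyano group hangs directly on C8, the carbon of the nitrile oxide unit. That unit runs C8, N3, O5, with a triple bond joining C8 to N3, a formal plus on N3 and a formal minus on O5. The other molecule is an internal alkyne: C1 carries an ethyl group, C7 carries a methyl ester, and a triple bond joins C1 to C7. None of C8, C1 and C7 has a hydrogen on it. As drawn: `N#C[C:8]#[N+:3][O-:5].CC[C:1]#[C:7]C(=O)OC>>CC[c:1]1[o:5][n:3][c:8](C#N)[c:7]1C(=O)OC`.

Every atom of both molecules ends up in the product, and nothing leaves. Two bonds form, C8-C7 and O5-C1, and the product has a five-membered ring running O5, N3, C8, C7, C1. The labels fix the orientation: O5 lands on C1, the carbon with the ethyl group, and C8 lands on C7, the carbon with the ester. So the ester stands on the ring carbon between the carbon with the ethyl group and the carbon with the cyano group. C8-N3 drops to a double bond in the ring as drawn, and so does C7-C1. The formal charges on N3 and O5 are gone in the product. The cyano, ethyl and ester groups stay on the carbons they started on. All of this belongs to the same step, and at its saddle point the reacting atoms form a ring of five atoms.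

How high is that saddle point over the complex of the two molecules? Each number in a solvent rests on single points at the gas-phase geometries, in electronic energy at B3LYP-D3(BJ)/def2-SVP, and is set against the gas phase; the barrier is counted from the complex of the two partners; up to 0.5 kcal/mol counts as about the same. For this ring closure the calculation finds a barrier of 16.8 kcal/mol in the gas phase. Acetonitrile raises the barrier by 0.2 kcal/mol in the conductor-like model and raises it by 0.3 kcal/mol in SMD: both count as about the same as in the gas phase. Toluene raises the barrier by 0.1 kcal/mol in the conductor-like model and raises it by 0.5 kcal/mol in SMD: both count as about the same as in the gas phase. Acetonitrile and toluene leave the barrier about where the other does, 0.1 kcal/mol apart, both in the conductor-like model. The ester group on C7 and the cyano group on C8 end up on neighbouring ring carbons. The charges are IAO charges. The labelled atoms are C8, N3 and O5 of the nitrile oxide unit and C1 and C7 of the alkyne: C8-C7 and O5-C1 form, while C8-N3 and C7-C1 each drop to a double bond. The labelled atoms bear about as much charge, whatever its sign, at the transition state as at the reactant end of the path. In every 100 steps computed alike whose labelled atoms bear about as much charge, signs aside, at the transition state, acetonitrile in the conductor-like model lowers the barrier in 51, raises it in 16 and leaves it about the same in 33: this step belongs to the 33 with about the same barrier; in SMD acetonitrile leaves this step's barrier about the same.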